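Look at the groups on the reacting atoms, as you see them in the step: `COc1ccc(/[CH:4]=[CH:3]\[CH2:9][N:2]=[N+:8]=[N-:7])cc1>>COc1ccc([C@@H:4]([CH:3]=[CH2:9])[N:7]=[N+:8]=[N-:2])cc1`. As drawn, from left to right, this step is a [3,3]-sigmatropic shift of an allylic azide (Winstein rearrangement).

What do you have on the left? C9 is a methylene carbon, with two hydrogens and the azide chain, which is bonded through N2 and runs through N8 to the terminal N7. The formal negative charge stands on N7. C9 is also bonded to C3, and C3 is double-bonded to C4. What sits on C4? One hydrogen and a para-methoxyphenyl ring, and as drawn that ring and C9 stand cis across the double bond.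

And on the right? The azide chain is bonded to C4 through N7 and runs through N8 to the terminal N2, which carries the formal negative charge. C4 bears four different groups: hydrogen, the para-methoxyphenyl ring, the azide and a vinyl group made of C3 and C9, and it is drawn as a stereocentre with one defined configuration. C9 is a terminal methylene carbon.

Which bonds change? N7-C4 forms as a new bond, and N2-C9 breaks. C3-C4 drops to a single bond, and C9-C3 rises to a double bond.

By reaction energy is meant the difference between the reactant and the product, each at its lowest located minimum; the energies are electronic, in the gas phase; one set of geometries, optimised at B3LYP-D3(BJ)/def2-SVP, serves both levels. At M06-2X/def2-TZVP this step's reaction energy is 1.3 kcal/mol; at ωB97M-V/def2-TZVP it is 0.4 kcal/mol; that is a shift of -0.9 kcal/mol. In this class, with 108 steps counted, the shift has a median of -0.7 kcal/mol, eight of ten from -1.0 kcal/mol to -0.1 kcal/mol; this step is among those counted and lies inside that span. Given a further step of the class, the class's rule gives that step's reaction energy at ωB97M-V/def2-TZVP as the one at M06-2X/def2-TZVP less 0.7 kcal/mol, with a margin of 0.6 kcal/mol (how far that span reaches from its median); the margin is on the shift between the two levels alone, not on how accurate either level is. Worked on this step, 1.3 kcal/mol less 0.7 kcal/mol makes 0.6 kcal/mol; the calculation at ωB97M-V/def2-TZVP has 0.4 kcal/mol, 0.2 kcal/mol away, inside the margin.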